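Consider `CC[CH2:10]/[CH:6]=[CH:11]\[CH:1]=[CH:2]/[C:9](C(=O)OC)=[CH2:4]>>CC/[CH:10]=[CH:6]/[CH:11]=[CH:1]\[CH:2]=[C:9](\C(=O)OC)[CH3:4]`. C10, the carbon that carries H10, bears an ethyl group and is a methylene carbon in the reactant. At the far end of the chain stands C4, a bare methylene end, doubly bonded to C9, and C9 carries the methyl ester group. Counted along the chain from C10, the bonds drawn double are C6-C11, C1-C2 and C9-C4. The drawing fixes what has to change. The H10-C10 bond breaks and the H10-C4 bond forms, and C4 ends as the carbon of a methyl group on C9. C10-C6 rises to a double bond, as do C11-C1 and C2-C9. C6-C11 drops to a single bond, as do C1-C2 and C9-C4. The step drawn here, read from left to right, is a [1,7]-sigmatropic hydrogen shift.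

The saddle point of this step and the minima on both sides were optimised at B3LYP-D3(BJ)/def2-SVP in the gas phase, and every other level in this discussion is a single point on those geometries. What does going from that level to each of the others do to the barrier? How high is the barrier at each level? And what reaction energy does each level assign to the step? What follows is electronic energy at B3LYP-D3(BJ)/def2-SVP in the gas phase wherever nothing else is named, with each barrier counted from the reactant at its lowest located minimum.

Begin with a change of basis set alone: in electronic energy in the gas phase, the change from B3LYP-D3(BJ)/def2-SVP to B3LYP-D3(BJ)/6-31G(d)//B3LYP-D3(BJ)/def2-SVP raises the barrier, counted from the reactant at its lowest located minimum, by 1.2 kcal/mol. Functional and basis set both change in the next two cases. The first of them is this one: in electronic energy in the gas phase, the change from B3LYP-D3(BJ)/def2-SVP to M06-2X/6-311+G(d,p)//B3LYP-D3(BJ)/def2-SVP raises the barrier, counted from the reactant at its lowest located minimum, by 5.3 kcal/mol. On the other basis set of that functional, in electronic energy in the gas phase, the change from B3LYP-D3(BJ)/def2-SVP to M06-2X/6-31G(d)//B3LYP-D3(BJ)/def2-SVP raises the barrier, counted from the reactant at its lowest located minimum, by 4.8 kcal/mol. Two levels remain. With a new functional and a new basis set once more, in electronic energy in the gas phase, the change from B3LYP-D3(BJ)/def2-SVP to ωB97M-V/def2-TZVP//B3LYP-D3(BJ)/def2-SVP raises the barrier, counted from the reactant at its lowest located minimum, by 7.6 kcal/mol. The last one keeps the basis set of the geometry's own level and changes the functional: in electronic energy in the gas phase, the change from B3LYP-D3(BJ)/def2-SVP to ωB97X-D/def2-SVP//B3LYP-D3(BJ)/def2-SVP raises the barrier, counted from the reactant at its lowest located minimum, by 2.8 kcal/mol.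

Now the barriers themselves, in the same order of levels. With the saddle point and the minima on both sides kept as optimised at B3LYP-D3(BJ)/def2-SVP, the barrier in electronic energy above the reactant at its lowest located minimum in the gas phase comes to 14.0 kcal/mol at B3LYP-D3(BJ)/def2-SVP, 15.2 kcal/mol at B3LYP-D3(BJ)/6-31G(d), 19.3 kcal/mol at M06-2X/6-311+G(d,p), 18.8 kcal/mol at M06-2X/6-31G(d), 21.6 kcal/mol at ωB97M-V/def2-TZVP and 16.7 kcal/mol at ωB97X-D/def2-SVP.

Now the reaction energies, which compare the two ends of the step. For the step as drawn, the calculation assigns a reaction energy in electronic energy between the separate, relaxed molecules of the two sides at B3LYP-D3(BJ)/def2-SVP in the gas phase that comes to -10.9 kcal/mol. Beside it stand a reaction energy in electronic energy between the separate, relaxed molecules of the two sides at B3LYP-D3(BJ)/6-31G(d)//B3LYP-D3(BJ)/def2-SVP in the gas phase that comes to -10.8 kcal/mol and a reaction energy in electronic energy between the separate, relaxed molecules of the two sides at M06-2X/6-311+G(d,p)//B3LYP-D3(BJ)/def2-SVP in the gas phase that comes to -8.6 kcal/mol. The same step carries a reaction energy in electronic energy between the separate, relaxed molecules of the two sides at M06-2X/6-31G(d)//B3LYP-D3(BJ)/def2-SVP in the gas phase that comes to -9.4 kcal/mol and a reaction energy in electronic energy between the separate, relaxed molecules of the two sides at ωB97M-V/def2-TZVP//B3LYP-D3(BJ)/def2-SVP in the gas phase that comes to -8.4 kcal/mol. The row closes with a reaction energy in electronic energy between the separate, relaxed molecules of the two sides at ωB97X-D/def2-SVP//B3LYP-D3(BJ)/def2-SVP in the gas phase that comes to -9.4 kcal/mol.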